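`O=C1CC[N+:6](=[CH2:1])[N-:9]1.C[CH:5]=[O:2]`

Two bonds have to form on this board, C1-C5 and N9-O2, and we write the step out as drawn: `O=C1CC[N+:6](=[CH2:1])[N-:9]1.C[CH:5]=[O:2]>>C[C@H:5]1[CH2:1][N:6]2CCC(=O)[N:9]2[O:2]1`. The step drawn here, read from left to right, is a 1,3-dipolar cycloaddition of an azomethine imine to a carbonyl group. This way round is computed here as a rival to the other one; whether partners of these two kinds take it in an experiment is not said here.

Let us take the left side slowly. In `[CH2:1]=[N+:6]1CCC(=O)[N-:9]1` a five-membered ring holds two bonded nitrogens, a carbonyl group and two methylene groups. N6 carries the formal positive charge and a double bond out of the ring to the methylene carbon C1. N9 carries the formal negative charge and is bonded to the ring carbonyl carbon. C1, N6 and N9 are the three atoms of the dipole, with N6 in the middle. In `C[CH:5]=[O:2]` the carbonyl carbon C5 bears a methyl group and a double bond to O2. So the two ends of the dipole, C1 and N9, pair with C5 and O2: carbon with carbon, nitrogen with oxygen.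

Now the right side. C1-N6 drops to a single bond, and C5-O2 drops to a single bond. The formal charges on N6 and N9 are gone. The product `C[C@H:5]1[CH2:1][N:6]2CCC(=O)[N:9]2[O:2]1` has two five-membered rings that share one nitrogen-nitrogen bond. Tracing the new ring by its labels, we go from C5 to C1, to N6, to N9, to O2 and back to C5.

We need two conventions on the board before any number goes up. Barriers are counted from the complex of the two partners; unless something else is named they are given in electronic energy, in the gas phase, at B3LYP-D3(BJ)/def2-SVP. By bond order is meant the Wiberg bond order in the IAO basis, by charge the IAO charge.

We keep our eyes on C1-C5 and N9-O2 as we walk along the path. At 3% of the stretch of the path in which the bonds change the electronic energy at B3LYP-D3(BJ)/def2-SVP in the gas phase is 13.8 kcal/mol above the complex of the two partners, with C1-C5 at 2.56 Å (bond order 0.08), N9-O2 at 2.52 Å (0.04).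

Where does the transition state lie? The transition state lies at 55% of the stretch of the path in which the bonds change. In the calculation the transition state carries a barrier in electronic energy above the complex of the two partners at B3LYP-D3(BJ)/def2-SVP in the gas phase that comes to 30.4 kcal/mol. Beside it stands a barrier in electronic energy above the complex of the two partners at ωB97M-V/def2-TZVP//B3LYP-D3(BJ)/def2-SVP in the gas phase that comes to 32.6 kcal/mol. Its shape is endo: the methyl group on C5 points to the side of N6, the dipole's middle atom.

Which of the new bonds has come further at this saddle point? C1-C5 is further along than N9-O2 at the transition state. Do C1-C5 and N9-O2 change together, or one after the other? Along the path C1-C5 changes before N9-O2. And where on the stretch does each of them reach its midpoint? C1-C5 is half changed at 43% of the stretch of the path in which the bonds change, and N9-O2 is half changed at 68% of that stretch. The path runs in two stages through a single transition state, with no minimum between them.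

We return to C1-C5 and N9-O2 on the far side of the saddle point. At 99% of the stretch of the path in which the bonds change the electronic energy at B3LYP-D3(BJ)/def2-SVP in the gas phase is 27.4 kcal/mol above the complex of the two partners, with C1-C5 at 1.57 Å (bond order 0.94), N9-O2 at 1.59 Å (0.78). At 99% of that stretch the path is not yet at its end: the energy there lies 2.7 kcal/mol above the minimum at the product end of the path. The calculation gives a 24.7 kcal/mol reaction energy in electronic energy between the minima at the two ends of the path at B3LYP-D3(BJ)/def2-SVP in the gas phase. B3LYP-D3(BJ)/def2-SVP puts this step's reaction energy too high: on the same geometries ωB97M-V/def2-TZVP gives +17.6 kcal/mol.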